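By what path does the reaction `O=c1o[c:2](C(F)(F)F)[cH:3][cH:6][cH:7]1.CO[C:1]#[C:8]C>>CO[C:1]1=[C:8](C)[C@:2]2(C(F)(F)F)OC(=O)[C@H:7]1[CH:6]=[CH:3]2` run, which bonds change on the way, and how high is its barrier?

In the pyrone ring, C2 carries the trifluoromethyl group and is bonded to the ring oxygen, while C7 stands next to the carbonyl carbon of the lactone. C3 and C6 carry hydrogen and link C2 to C7. In the alkyne, C1 carries the methoxy group and C8 the methyl group.

The step drawn here, read from left to right, is a Diels-Alder reaction of a 2-pyrone with an alkyne.

Two bonds form, C7-C1 and C2-C8, and they bridge the ring across C2 and C7. As drawn, C6-C3 rises to a double bond, while C3-C2 and C7-C6 drop to single bonds. C1-C8 goes from a triple to a double bond as drawn.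

From the structures one would expect the lactone carbonyl and the trifluoromethyl group to draw electrons from the ring. The forecaster reasoned that the methoxy group on C1 would make C8 the nucleophilic end of the alkyne. It concluded that C2 should be the most electrophilic end of the ring, and that C2-C8 should therefore change before C7-C1. The forecaster expected both bonds to form in one stage through one saddle point. The forecaster judged that the transition state should be central. The forecaster argued that the lost stabilization of the pyrone ring should push the barrier up, and that the trifluoromethyl group should pull it down.

Now the path itself. What follows is electronic energy at B3LYP-D3(BJ)/def2-SVP in the gas phase wherever nothing else is named, with each barrier counted from the complex of the two partners. By bond order is meant the Wiberg bond order in the IAO basis, by charge the IAO charge.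

The bonds to follow are C7-C1 and C2-C8. 2% into the stretch of the path in which the bonds change, the electronic energy at B3LYP-D3(BJ)/def2-SVP in the gas phase stands at 17.4 kcal/mol above the complex of the two partners; C7-C1 is 2.75 Å long (bond order 0.04), C2-C8 is 2.57 Å long (0.07).

Where does the transition state lie? The transition state lies at 36% of the stretch of the path in which the bonds change. The blind forecast that the transition state would be central does not hold: judged by how far the bond changes have come at the transition state, 32% on average (under 40% early, over 60% late), the transition state is early; the per cent of the stretch says where it lies on the way, which is another measure.

How high is that saddle point? The calculation gives a 31.1 kcal/mol barrier in electronic energy above the complex of the two partners at ωB97M-V/def2-TZVP//B3LYP-D3(BJ)/def2-SVP in the gas phase. On the path itself the climb stands at a 28.4 kcal/mol barrier in electronic energy above the complex of the two partners at B3LYP-D3(BJ)/def2-SVP in the gas phase. The blind forecast of 22.0 kcal/mol for the barrier in electronic energy above the complex of the two partners at B3LYP-D3(BJ)/def2-SVP in the gas phase was 6.4 kcal/mol too low.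

Do the two bonds change together or one after the other? C2-C8 reaches half of its change at 44% of the stretch of the path in which the bonds change, and C7-C1 reaches half of its change at 55% of that stretch. The blind forecast that C2-C8 would change before C7-C1 along the path has the numbers leaning its way: they put C2-C8 ahead, though not by enough on every measure for a firm call. As for the shape of the path, the forecast that the path would run in one stage holds: along the path the bonds change in one stage.

C7-C1 and C2-C8 come up again beyond the saddle point. 75% into the stretch of the path in which the bonds change, the electronic energy at B3LYP-D3(BJ)/def2-SVP in the gas phase stands at 1.6 kcal/mol above the complex of the two partners; C7-C1 is 1.91 Å long (bond order 0.71), C2-C8 is 1.77 Å long (0.84). At 75% of that stretch the path is not yet at its end: the energy there lies 35.8 kcal/mol above the minimum at the product end of the path. For the step as drawn the calculation finds a -34.2 kcal/mol reaction energy in electronic energy between the minima at the two ends of the path at B3LYP-D3(BJ)/def2-SVP in the gas phase.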